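`O=C1CCC[CH:3]=[C:2]1F.C[C:7](=[O:4])[O:10][OH:8]`

Bonds to keep straight for this one: C3-O8 forms and C2-O8 forms, which puts O8 across the old alkene. H8-O4 forms, while O8-H8 breaks and O8-O10 breaks. Written out whole, the step is `O=C1CCC[CH:3]=[C:2]1F.C[C:7](=[O:4])[O:10][OH:8]>>O=C1CCC[C@H:3]2[C@:2]1(F)[O:8]2.C[C:7]([OH:4])=[O:10]`.

Reading the structures. The alkene partner is `O=C1CCC[CH:3]=[C:2]1F`, a six-membered ring ketone. C2 carries the fluorine and is bonded to the carbonyl carbon, and C3 is the other alkene carbon. The oxygen source is `C[C:7](=[O:4])[O:10][OH:8]`, where O8 is the end oxygen that holds H8, O10 links O8 to C7, and O4 is the carbonyl oxygen on C7. O8 ends up in a three-membered ring with C2 and C3 in `O=C1CCC[C@H:3]2[C@:2]1(F)[O:8]2`. C3-C2 drops to a single bond. In the other product, `C[C:7]([OH:4])=[O:10]`, the former H8 is attached to O4. C7-O4 drops to a single bond there, and O10-C7 rises to a double bond. So the two oxygens on C7 swap roles, and the hydrogen is handed across within the same molecule that gives up O8.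

The saddle point and the minima on both sides were optimised at B3LYP-D3(BJ)/def2-SVP. The other levels are single points on those structures. Note on conventions: what follows is electronic energy at B3LYP-D3(BJ)/def2-SVP in the gas phase wherever nothing else is named, with each barrier counted from the separated molecules.

Open questions for my own reference. How high is the barrier at the level of the geometries? What does each other level make of that same saddle point, and which way does each shift go?

At the geometries' own level the step has a 13.3 kcal/mol barrier in electronic energy above the separated molecules at B3LYP-D3(BJ)/def2-SVP in the gas phase. Its energy balance is a reaction energy in electronic energy between the separate, relaxed molecules of the two sides at B3LYP-D3(BJ)/def2-SVP in the gas phase that comes to -49.0 kcal/mol.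

Next, the level written without the D3(BJ) label and with a different basis set. Here going from B3LYP-D3(BJ)/def2-SVP to B3LYP/6-31G(d)//B3LYP-D3(BJ)/def2-SVP, in electronic energy in the gas phase, raises the barrier, counted from the separated molecules, by 3.6 kcal/mol (this shift includes the effect of dropping the dispersion correction). For the balance I get a reaction energy in electronic energy between the separate, relaxed molecules of the two sides at B3LYP/6-31G(d)//B3LYP-D3(BJ)/def2-SVP in the gas phase that comes to -46.7 kcal/mol.

Then the level with the triple-zeta name, where going from B3LYP-D3(BJ)/def2-SVP to B3LYP-D3(BJ)/def2-TZVP//B3LYP-D3(BJ)/def2-SVP, in electronic energy in the gas phase, raises the barrier, counted from the separated molecules, by 3.1 kcal/mol. The balance is a reaction energy in electronic energy between the separate, relaxed molecules of the two sides at B3LYP-D3(BJ)/def2-TZVP//B3LYP-D3(BJ)/def2-SVP in the gas phase that comes to -45.5 kcal/mol.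

Finally the remaining level, for which going from B3LYP-D3(BJ)/def2-SVP to M06-2X/6-31G(d)//B3LYP-D3(BJ)/def2-SVP, in electronic energy in the gas phase, raises the barrier, counted from the separated molecules, by 14.0 kcal/mol. It comes with a reaction energy in electronic energy between the separate, relaxed molecules of the two sides at M06-2X/6-31G(d)//B3LYP-D3(BJ)/def2-SVP in the gas phase that comes to -55.2 kcal/mol.

All four barriers side by side, for quick lookup: on the geometries optimised at B3LYP-D3(BJ)/def2-SVP, the saddle point's and those of the minima on both sides, the barrier in electronic energy above the separated molecules in the gas phase comes to 13.3 kcal/mol at B3LYP-D3(BJ)/def2-SVP, 16.9 kcal/mol at B3LYP/6-31G(d), 16.4 kcal/mol at B3LYP-D3(BJ)/def2-TZVP and 27.4 kcal/mol at M06-2X/6-31G(d).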